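Let us begin with what the forecaster could see, and what not. It had the two drawn reactants, `C[C:6]#[C:9]C` and `C[CH:1](C)[CH3:5]`, the two drawn products, `C[C:1](C)=[CH2:5]` and `C/[CH:6]=[CH:9]\C`, and the roster of bonds that change. It had no number of any calculation.

What do the drawings themselves tell you? H1 sits on C1, the carbon with three carbon neighbours, and H5 sits on C5, one of the methyl carbons next to it. C1-H1 breaks and C5-H5 breaks. H1-C6 forms and H5-C9 forms. C1-C5 rises to a double bond, and C6-C9 drops to a double bond. Count the reacting atoms round and you find a ring of six.

Now the reasoning. The forecaster reasoned that two strong carbon-hydrogen bonds with no polarity would have to be stretched before the new bonds pay anything back. It therefore expected a costly step. It thought that the absence of lone pairs and of polar groups would leave nothing to soften that cost. The forecaster expected energy to be released overall, which should pull the transition state toward the reactants. It argued that the stretch needed in both carbon-hydrogen bonds should hold the transition state near the middle, and its guess was a central one. The forecaster judged the hydrogen on the tertiary carbon to be the weaker held of the two. It therefore expected C1-H1 to be the more stretched of the two breaking bonds. It expected H5-C9 to be the less formed of the two new bonds and so to be long at the transition state.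

What does the saddle point look like? The calculation gives 1.35 Å for H1-C6 and 1.45 Å for H5-C9 and 1.36 Å for C1-H1 and 1.31 Å for C5-H5 at the transition state. A word on definitions comes next: bond orders are Wiberg bond orders in the IAO basis and charges are IAO charges, at B3LYP-D3(BJ)/def2-SVP on the data set's geometries. On how far the bonds to H1 have changed: C1-H1 has made 51% of its change in bond order at the transition state, and H1-C6 has made 49% of its change in bond order. On the bonds to H5: C5-H5 has made 42% of its change in bond order, and H5-C9 has made 40% of its change in bond order. For the four as a group, on average the four forming and breaking bonds stand at 46% of their change in bond order. The two carbon-carbon bonds of the ring appear as C1-C5 with a bond order of 1.26 and C6-C9 with a bond order of 2.25.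

How high is the saddle point? Here you need a convention: unless something else is named, an energy here is an electronic energy at B3LYP-D3/TZVP in the gas phase, and a barrier is counted from the separate reactants, each as the data set optimised it on its own. The RGD1 data set gives the energies, at B3LYP-D3/TZVP; ours, on the set's geometries, are the bond orders and charges, at B3LYP-D3(BJ)/def2-SVP; the set assigned the saddle point to this reaction with a trained classifier, and it reports no path followed from it at a DFT level. The calculation gives a 47.9 kcal/mol barrier in electronic energy at B3LYP-D3/TZVP in the gas phase (above the separate reactants, each as the data set optimised it on its own). Between the two sides it gives a -9.2 kcal/mol reaction energy in electronic energy at B3LYP-D3/TZVP in the gas phase (between the molecules of the two sides, each as the data set optimised it on its own). For the way back the calculation gives a reverse barrier in electronic energy at B3LYP-D3/TZVP in the gas phase (above the separate products, each as the data set optimised it on its own) that comes to 57.1 kcal/mol.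

Now take the verdicts one at a time. On the barrier: the blind forecast of 47.0 kcal/mol for the barrier in electronic energy at B3LYP-D3/TZVP in the gas phase (above the separate reactants, each as the data set optimised it on its own) lies 0.9 kcal/mol under the calculated value and counts as a hit. On the bond from the tertiary carbon to its hydrogen: the blind forecast of 1.42 Å for C1-H1 at the transition state is 0.06 Å longer than the calculated value and counts as a hit. On the new bond to H5: the forecast of 1.52 Å for H5-C9 is 0.07 Å longer than the calculated value and counts as a hit. On the position of the transition state: the blind forecast that the transition state would be central holds: this is a central transition state.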